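The bond that has to break in `COc1ccc([C:1]2=[CH:2][C:6](=O)[C@H:7]2C)cc1>>COc1ccc(/[C:1]([CH:2]=[C:6]=O)=[CH:7]/C)cc1` is C6-C7. A bond between two atoms not yet joined forms nowhere in this step. As drawn, from left to right, this step is an electrocyclic ring opening of a cyclobutenone to a vinylketene.

The reactant carries a four-membered ring with a carbonyl group, a ring double bond, a methyl group and an aryl ring bearing a methoxy group. The ring atoms run C1, C2, C6, C7 and back to C1. C1 holds the aryl ring and is doubly bonded to C2; C6 is the carbonyl carbon; C7 holds the methyl group and one hydrogen. C2 carries one hydrogen on both sides of the arrow, and C7 keeps its hydrogen as well. On the right of the arrow C6 and C7 are no longer joined, and an open chain runs C7, C1, C2, C6 to the oxygen. In that drawing C1-C7 rises to a double bond, C2-C1 drops to a single bond and C6-C2 rises to a double bond. C6 then stands doubly bonded to both C2 and its oxygen. The aryl ring stays on C1 and the methyl group stays on C7.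

Two things are open: what the breaking of C6-C7 costs in energy, and where on the path the summit stands. The level is B3LYP-D3(BJ)/def2-SVP in the gas phase and the energies are given in electronic energy, unless something else is named; a barrier is counted from the minimum at the reactant end of the path. By bond order is meant the Wiberg bond order in the IAO basis, by charge the IAO charge.

The bond to follow is C6-C7, the one that breaks. 24% into the stretch of the path in which the bonds change, the electronic energy at B3LYP-D3(BJ)/def2-SVP in the gas phase stands at 20.0 kcal/mol above the minimum at the reactant end of the path; C6-C7 is 1.84 Å long (bond order 0.72). At which point of the stretch has C6-C7 changed by half? C6-C7 is half changed at 47% of the stretch of the path in which the bonds change. Where does the transition state lie? The transition state lies at 54% of that stretch. How far has the bond change come there? Judged by how far the bond change has come at the transition state, 59% (under 40% early, over 60% late), the transition state is central; the per cent of the stretch says where it lies on the way, which is another measure. The path runs in one stage.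

How high is the barrier? The calculation gives a 28.5 kcal/mol barrier in electronic energy above the minimum at the reactant end of the path at B3LYP-D3(BJ)/def2-SVP in the gas phase, beside a 31.4 kcal/mol barrier in electronic energy above the minimum at the reactant end of the path at ωB97M-V/def2-TZVP//B3LYP-D3(BJ)/def2-SVP in the gas phase. C6-C7 is the bond to read at this saddle point. 54% into the stretch of the path in which the bonds change, the electronic energy at B3LYP-D3(BJ)/def2-SVP in the gas phase stands at 28.5 kcal/mol above the minimum at the reactant end of the path; C6-C7 is 2.12 Å long (bond order 0.40). From the point at 54% of that stretch the energy has 26.1 kcal/mol yet to fall to the minimum at the product end of the path. Between the two minima the calculation places a reaction energy of 2.4 kcal/mol in electronic energy between the minima at the two ends of the path at B3LYP-D3(BJ)/def2-SVP in the gas phase.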